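The question is which bonds of the ring are gone on the product side of this step, and what each molecule on the two sides is. In `COC(=O)C[C:7]1=[C:3](Cl)[C:9](=[O:6])[C:2](=[O:4])[O:10]1>>COC(=O)C[C:7]([C:3](Cl)=[C:9]=[O:6])=[O:10].[C-:2]#[O+:4]`, a chlorine atom sits on C3, a side chain of one methylene group and the methyl ester group sits on C7, and the two neighbouring ring carbons each carry a carbonyl oxygen, O4 on C2 and O6 on C9. As drawn, from left to right, this step is a loss of carbon monoxide from a furan-2,3-dione to an alpha-oxoketene. The reactant `COC(=O)C[C:7]1=[C:3](Cl)[C:9](=[O:6])[C:2](=[O:4])[O:10]1` is a five-membered ring of four carbons and one oxygen. Within it, O10 links C2 to C7, C2 is bonded to C9, and C3 and C7 share the carbon-carbon double bond. Two bonds break: O10-C2 and C2-C9. That leaves C2 bonded to O4 alone, and this pair is the second product `[C-:2]#[O+:4]`, carbon monoxide, drawn with a triple bond, a formal negative charge on C2 and a formal positive charge on O4. The other product `COC(=O)C[C:7]([C:3](Cl)=[C:9]=[O:6])=[O:10]` is an open chain. O10-C7 rises to a double bond, which makes C7 a ketone carbon bearing the side chain. C3-C7 drops to a single bond. C9-C3 rises to a double bond, and C9 is the central carbon of the ketene end, double-bonded to both C3 and O6. The drawing shows no new bond between atoms that were unbonded on the left. A reaction energy is the difference between the separate, relaxed molecules of the two sides; the energies are electronic, in the gas phase; both levels are run on one set of geometries, from B3LYP-D3(BJ)/def2-SVP. This step's reaction energy is 22.2 kcal/mol at B3LYP/def2-SVP and 24.3 kcal/mol at B3LYP-D3(BJ)/def2-SVP; that is a shift of +2.1 kcal/mol. Among the 350 steps counted for this class, the shift has its median at +3.0 kcal/mol; +2.6 kcal/mol to +3.2 kcal/mol holds eight of ten; among those counted, this step lies under that span. For a further step in this class, the reaction energy at B3LYP-D3(BJ)/def2-SVP is estimated as the one at B3LYP/def2-SVP plus 3.0 kcal/mol; 0.4 kcal/mol is the margin, as far as that span reaches from the median; such a margin covers the move from one level to the other and says nothing of the error left at the second. This step by the rule: 22.2 kcal/mol plus 3.0 kcal/mol comes to 25.2 kcal/mol; the calculation at B3LYP-D3(BJ)/def2-SVP has 24.3 kcal/mol, 0.9 kcal/mol away, outside the margin.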